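Which groups sit on and next to the reacting atoms in `O=c1o[cH:8][cH:1][cH:9][c:7]1F.Br[C:5]#[CH:2]>>O=C1O[C@@H:8]2[CH:1]=[CH:9][C@@:7]1(F)[CH:2]=[C:5]2Br`?

The step drawn here, read from left to right, is a Diels-Alder reaction of a 2-pyrone with an alkyne.

In the six-membered ring of the pyrone, C7 carries a fluorine atom and is bonded to the carbonyl carbon of the ring. C8 carries a hydrogen atom and is bonded to the ring oxygen. C1 and C9, each with a hydrogen atom, link C8 to C7. In the alkyne, C5 carries a bromine atom and C2 a hydrogen atom.

Which bonds are new on the product side? C7-C2 forms, joining the hydrogen-bearing end of the alkyne to the fluorine-bearing ring carbon. C8-C5 forms, joining the bromine-bearing end to the ring carbon beside the oxygen.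

Which bonds are gone? The drawing shows no bond that breaks. C7-C9 drops to a single bond, and C1-C8 drops to a single bond. C9-C1 rises to a double bond. C2-C5, a triple bond in the alkyne, is a double bond in the product.

What is the product? It is one bicyclic molecule with C7 and C8 as bridgeheads, each bonded to four atoms. Three bridges link them: C9 and C1; C2 and C5; the carbonyl carbon and the oxygen. Any two bridges close a six-membered ring.

The comparison is of electronic energies in the gas phase; both levels are run on one set of geometries, from B3LYP-D3(BJ)/def2-SVP; a reaction energy is the difference between the separate, relaxed molecules of the two sides.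

This step's reaction energy reads -42.7 kcal/mol at B3LYP-D3(BJ)/def2-SVP and -36.9 kcal/mol at B3LYP-D3(BJ)/def2-TZVP, a shift of +5.8 kcal/mol.

Over 389 counted steps of this class, the shift has a median of +7.0 kcal/mol, eight of ten from +6.3 kcal/mol to +8.0 kcal/mol; among those counted, this step lies under that span.

For a further step of this class, the estimate of the reaction energy at B3LYP-D3(BJ)/def2-TZVP is the value at B3LYP-D3(BJ)/def2-SVP plus 7.0 kcal/mol, usually to within 1.0 kcal/mol (how far that span reaches from its median); such a margin covers the move from one level to the other and says nothing of the error left at the second.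

Worked on this step, -42.7 kcal/mol plus 7.0 kcal/mol makes -35.7 kcal/mol; at B3LYP-D3(BJ)/def2-TZVP the calculation gives -36.9 kcal/mol; the difference, 1.2 kcal/mol, is outside the margin.

How often such an estimate holds was counted on some computed cases of the class; for further cases it may hold less often.

B3LYP-D3(BJ)/def2-TZVP puts this step's reaction energy too high: on the same geometries ωB97M-V/def2-TZVP gives -45.4 kcal/mol.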